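I start at the azide, `CSc1ccc([N:2]=[N+:8]=[N-:6])cc1`. N2 carries the aryl ring, and that ring holds a methylthio group para to N2. N8 stands in the middle with the positive formal charge. N6 is the terminal nitrogen, with the negative one. Now the alkene, `O=[N+]([O-])[CH:7]=[CH2:3]`. C7 carries the nitro group. C3 is the methylene end. So each molecule offers two distinct ends. I count the ways to join them: two.

I take the forks one at a time. On the substituted carbon at terminal nitrogen path, N2-C3 forms and N6-C7 forms: `CSc1ccc([N:2]=[N+:8]=[N-:6])cc1.O=[N+]([O-])[CH:7]=[CH2:3]>>CSc1ccc([N:2]2[N:8]=[N:6][C@H:7]([N+](=O)[O-])[CH2:3]2)cc1`. Its product, `CSc1ccc([N:2]2[CH2:3][C@@H:7]([N+](=O)[O-])[N:6]=[N:8]2)cc1`, has the nitro-bearing carbon bonded to N6. On the substituted carbon at substituted nitrogen path, N2-C7 forms and N6-C3 forms: `CSc1ccc([N:2]=[N+:8]=[N-:6])cc1.O=[N+]([O-])[CH:7]=[CH2:3]>>CSc1ccc([N:2]2[N:8]=[N:6][CH2:3][C@H:7]2[N+](=O)[O-])cc1`. Its product, `CSc1ccc([N:2]2[N:8]=[N:6][CH2:3][C@H:7]2[N+](=O)[O-])cc1`, has the nitro-bearing carbon bonded to N2. Either way C3-C7 and N2-N8 drop to single bonds. Either way the drawn product is a ring of five atoms, three nitrogens and two carbons.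

What would one expect from the structures alone? The forecaster reasoned that the nitro group would pull electron density out of the double bond. It reasoned that C3 would then be the carbon most hungry for electrons. The forecaster mistook N6 for the nucleophilic end, which in an azide is the substituted nitrogen, N2. It thought that N2 would be shielded by the aryl ring. The forecaster reasoned that N6 should reach for C3 in the manner of a conjugate addition. It expected the nitro group to stabilize the negative charge developing at C7. N2 would then close onto C7. From its mistaken premise about N6, the forecaster argued that the rival path would misalign both the orbital coefficients and the charge distribution. The forecaster expected that the substituted carbon at substituted nitrogen path would have the lower barrier. It expected that a definite gap would separate the two barriers.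

Energies are given in electronic energy at ωB97M-V/def2-TZVP//B3LYP-D3(BJ)/def2-SVP in the gas phase, unless something else is named, and a barrier is counted from the separated molecules. On the barriers, the blind forecast that the substituted carbon at substituted nitrogen path would have the lower barrier does not hold: the barrier in electronic energy above the separated molecules at ωB97M-V/def2-TZVP//B3LYP-D3(BJ)/def2-SVP in the gas phase on the substituted carbon at substituted nitrogen path, 15.8 kcal/mol, is higher than that on the substituted carbon at terminal nitrogen path, 14.4 kcal/mol. The blind forecast of 3.0 kcal/mol for the gap by which the substituted carbon at substituted nitrogen path would lie below the other, both barriers taken in electronic energy above the separated molecules at ωB97M-V/def2-TZVP//B3LYP-D3(BJ)/def2-SVP in the gas phase, came out 4.4 kcal/mol too large.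

I commit to the verdict now: the substituted carbon at terminal nitrogen path is favoured over the substituted carbon at substituted nitrogen path, of the paths computed. The barrier in electronic energy above the separated molecules at ωB97M-V/def2-TZVP//B3LYP-D3(BJ)/def2-SVP in the gas phase of the substituted carbon at terminal nitrogen path lies 1.4 kcal/mol below that of the substituted carbon at substituted nitrogen path. The levels tried are divided on this verdict, and I keep that in mind.

Next I go to the saddle points and take each alone. For the forming bonds of one, the calculation finds lengths of 2.01 Å for N2-C3 and 2.20 Å for N6-C7 at the transition state of the substituted carbon at terminal nitrogen path. The optimised structure of the other has lengths of 2.20 Å for N2-C7 and 1.97 Å for N6-C3 at the transition state of the substituted carbon at substituted nitrogen path.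

How far have these bonds come? The bond orders are of Wiberg's kind, in the IAO basis, at B3LYP-D3(BJ)/def2-SVP. Set side by side, the mean share of their change in bond order that the two forming bonds have made at the transition state of the substituted carbon at substituted nitrogen path, 37%, and that at the transition state of the substituted carbon at terminal nitrogen path, 37%, are about the same.

How evenly do the two bonds move on each path? The synchronicity at the transition state of the substituted carbon at substituted nitrogen path, 0.76, is smaller than that at the transition state of the substituted carbon at terminal nitrogen path, 0.86. And which bond stands where on the second path? At the transition state of the substituted carbon at substituted nitrogen path, N2-C7 is less advanced than N6-C3.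

Where do the saddle points lie along the paths? The transition state is early in both paths.

Then the products of both paths. The reaction energy in electronic energy between the separate, relaxed molecules of the two sides at ωB97M-V/def2-TZVP//B3LYP-D3(BJ)/def2-SVP in the gas phase on the substituted carbon at terminal nitrogen path, -29.1 kcal/mol, is higher than that on the substituted carbon at substituted nitrogen path, -32.0 kcal/mol.

One more comparison remains. The barrier in electronic energy above the separated molecules at B3LYP-D3(BJ)/def2-SVP in the gas phase on the substituted carbon at substituted nitrogen path, 9.0 kcal/mol, and that on the substituted carbon at terminal nitrogen path, 9.6 kcal/mol, are about the same.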